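The trifluoromethyl member: `C=C/[CH:8]=[N+:7](/C)[CH2-:2].C[C:4]#[C:1]C(F)(F)F>>C=C[C@@H:8]1[N:7](C)[CH2:2][C:1](C(F)(F)F)=[C:4]1C`. The hydroxymethyl member: `C=C/[CH:8]=[N+:7](/C)[CH2-:2].C[C:4]#[C:1]CO>>C=C[C@@H:8]1[N:7](C)[CH2:2][C:1](CO)=[C:4]1C`.

Taken from left to right as drawn, the one reaction is a 1,3-dipolar cycloaddition of an azomethine ylide to an alkyne and so is the other.

One change between the two: the group on C1 of the alkyne is a trifluoromethyl group in the trifluoromethyl member and a hydroxymethyl group in the hydroxymethyl member. Left-hand side, in both: the azomethine ylide, with a vinyl group on C8, a methyl group on N7, a positive formal charge on N7 and a negative one on the methylene carbon C2; beside it the alkyne, with C4 triple-bonded to C1, C4 carrying a methyl group and C1 the varied group. Right-hand side, in both: one neutral molecule with a ring of five atoms, running N7, C2, C1, C4, C8. Two bonds are new, C8-C4 and C2-C1, and no bond is gone. As drawn, C4-C1 is triple on the left and double on the right, C8-N7 double on the left and single on the right, and the formal charges on N7 and C2 have disappeared. The varied group sits directly on C1, an atom whose bonds change, on both sides: on the left C1 is an alkyne carbon, on the right a ring carbon carrying the new C2-C1 bond and the C4-C1 double bond.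

What is compared throughout is the reaction energy at B3LYP-D3(BJ)/def2-SVP in the gas phase; a difference of 1.0 kcal/mol or less is too close to call; above that, the lower reaction energy is the more negative or less positive one; a reaction energy is, for both members, the difference between the separate, relaxed molecules of the two sides, left-hand side subtracted from right-hand side; the four numbers rest on the structures optimised at B3LYP-D3(BJ)/def2-SVP, on which the harmonic frequencies are computed at the same level; the zero-point-corrected energy of a molecule is its electronic energy together with what its harmonic vibrations hold at absolute zero.

The reaction energies in electronic energy are -81.2 kcal/mol (the trifluoromethyl member) and -77.1 kcal/mol (the hydroxymethyl member): a difference of 4.1 kcal/mol, and the trifluoromethyl member lies lower.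

In the zero-point-corrected energy the trifluoromethyl member shows a reaction energy of -76.5 kcal/mol, the hydroxymethyl member one of -72.2 kcal/mol; the difference comes to 4.3 kcal/mol, and the lower value belongs to the trifluoromethyl member.

Run the hydroxymethyl member's reaction forwards and the trifluoromethyl member's backwards, on paper: the energy of that exchange is the hydroxymethyl member's reaction energy less the trifluoromethyl member's.

As the kind of energy changes, the trifluoromethyl member's reaction energy shifts by +4.7 kcal/mol, the hydroxymethyl member's by +4.9 kcal/mol; that takes the difference from +4.1 kcal/mol to +4.3 kcal/mol: a change of 0.2 kcal/mol.

The count for this class covers 545 pairs built from 374 reactions: the median shift of a reaction energy is 4.8 kcal/mol in size, the median change of a difference 0.3 kcal/mol; eight in ten differences change by 0.7 kcal/mol or less; of 468 pairs with a lower member in electronic energy, that member is still the lower in the zero-point-corrected energy in 458, the other one in none, and the call is too close in 10; this pair is part of that count.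

If a further pair from the class is to be judged, estimate the difference in the zero-point-corrected energy by the one in electronic energy; eight times out of ten the two lie within 0.7 kcal/mol; the ranking is kept in 458 of 468 ranked pairs; one reaction energy alone shifts by 4.8 kcal/mol in the median, at least double the 0.3 kcal/mol of a difference; the accuracy of the harmonic treatment is not what these counts test.

The rule, applied to this pair, misses by 0.2 kcal/mol, within the 0.7 kcal/mol allowed; the ranking is the same both times: the trifluoromethyl member lies lower in electronic energy and in the zero-point-corrected energy.

How often such an estimate holds was counted on some computed cases of the class; for further cases it may hold less often.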